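`C[C@@]1(C2CC2)C[C@@H:3]2[C:6](=O)[O:1][C@H:5]1[CH:2]=[CH:7]2`

At the reactant end of the path stands a bicyclic molecule in which three bridges, each of two atoms, join the bridgehead carbons C3 and C5. The step is drawn as `C[C@@]1(C2CC2)C[C@@H:3]2[C:6](=O)[O:1][C@H:5]1[CH:2]=[CH:7]2>>O=[C:6]=[O:1].C[C@@]1(C2CC2)C[CH:3]=[CH:7][CH:2]=[CH:5]1`.

The step drawn here, read from left to right, is a retro-Diels-Alder loss of carbon dioxide from the bicyclic adduct of a 2-pyrone and an alkene.

One bridge is an ester group: C6 carries the carbonyl oxygen and is bonded to C3, and O1 links C6 to C5. A second bridge is the double bond between C7 and C2, with C7 bonded to C3 and C2 bonded to C5. The third bridge runs from C3 through a methylene group to a quaternary carbon on C5, and that carbon bears a methyl group and a cyclopropyl group. Two bonds break, C3-C6 and C5-O1, and the ester bridge leaves as carbon dioxide, `O=[C:6]=[O:1]`. What remains is the six-membered ring of `C[C@]1(C2CC2)[CH:5]=[CH:2][CH:7]=[CH:3]C1`. In this ring C3-C7 and C2-C5 each rise to a double bond, and C7-C2 drops to a single bond. O1-C6 rises to a double bond in the carbon dioxide.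

For the energies in this account, barriers are counted from the minimum at the reactant end of the path; unless something else is named they are given in electronic energy, in the gas phase, at B3LYP-D3(BJ)/def2-SVP. For the bonds, the bond orders are of Wiberg's kind, in the IAO basis and the charges are IAO charges. The atoms to look at are those of the two breaking bonds, C3-C6 and C5-O1: at 2% of the stretch of the path in which the bonds change the electronic energy at B3LYP-D3(BJ)/def2-SVP in the gas phase is 9.1 kcal/mol above the minimum at the reactant end of the path, with C3-C6 at 1.52 Å (bond order 0.92), C5-O1 at 1.63 Å (0.81).

Where does the transition state lie? The transition state comes at 52% of the stretch of the path in which the bonds change.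

How high is the barrier to it? The calculation finds a barrier above the minimum at the reactant end of the path, in electronic energy at B3LYP-D3(BJ)/def2-SVP in the gas phase that comes to 32.0 kcal/mol. Beside it stands a barrier above the minimum at the reactant end of the path, in electronic energy at ωB97M-V/def2-TZVP//B3LYP-D3(BJ)/def2-SVP in the gas phase that comes to 39.0 kcal/mol.

How far have the two breaking bonds come at the transition state? The two breaking bonds have made 54% of their change in bond order at the transition state, on average: by that measure (under 40% early, over 60% late) it is central; where it lies on the way, in per cent of the stretch, is another measure.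

And which of them has come further there? At the transition state, C3-C6 is less advanced than C5-O1.

Do C3-C6 and C5-O1 change together or one after the other? Along the path C5-O1 changes before C3-C6. In figures, C5-O1 has made half of its change by 39% of the stretch of the path in which the bonds change, and C3-C6 has made half of its change by 60% of that stretch. Along the path the bonds change in one stage.

Then the same two bonds, C3-C6 and C5-O1, come into view again: at 95% of the stretch of the path in which the bonds change the electronic energy at B3LYP-D3(BJ)/def2-SVP in the gas phase is 13.5 kcal/mol above the minimum at the reactant end of the path, with C3-C6 at 2.34 Å (bond order 0.10), C5-O1 at 2.48 Å (0.02).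

From the point at 95% of that stretch the energy has 21.4 kcal/mol yet to fall to the minimum at the product end of the path. The calculation gives a reaction energy of -7.9 kcal/mol between the minima at the two ends of the path, in electronic energy at B3LYP-D3(BJ)/def2-SVP in the gas phase.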